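The partner `C/[C:9](=[S+:1]\[O-:7])C1CC1` carries its reacting carbon, C9, with a methyl group and a cyclopropyl group on it, and C9 is joined by a double bond to S1, which in turn bears O7. As drawn, S1 has a formal positive charge and O7 a formal negative charge. The alkyne `C[C:6]#[C:2]Br` has two unlike ends: C6 bears a methyl group and C2 bears a bromine atom. C9 and O7 are the two ends of the three-atom unit, and each of them must bond to one carbon of the triple bond. Which alkyne carbon pairs with C9, and which with O7?

In the path named bromo-bearing carbon at oxygen, `C/[C:9](C1CC1)=[S+:1]\[O-:7].C[C:6]#[C:2]Br>>C[C@@:9]1(C2CC2)[S:1][O:7][C:2](Br)=[C:6]1C`, C9-C6 forms and O7-C2 forms, giving `CC1=C(Br)OS[C@@]1(C)C1CC1`. In the path named bromo-bearing carbon at carbon, `C/[C:9](C1CC1)=[S+:1]\[O-:7].C[C:6]#[C:2]Br>>C[C@:9]1(C2CC2)[S:1][O:7][C:6](C)=[C:2]1Br`, C9-C2 forms and O7-C6 forms, giving `C[C:6]1=[C:2](Br)[C@@:9](C)(C2CC2)[S:1][O:7]1`. Each product has a five-membered ring holding S1, O7, C9 and both alkyne carbons. In both, the triple bond of the alkyne drops to a double bond and C9-S1 drops to a single bond. The cyclopropyl group keeps its three-membered ring throughout. The bromine stands on the ring carbon next to O7 in one product and on the ring carbon next to C9 in the other.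

The forecaster reasoned that two effects would pull against each other. It thought that C9 would be the softer, more nucleophilic end of the unit and that C2 would be the more electrophilic alkyne carbon, since bromine should withdraw electron density and the methyl on C6 should push density toward C2; that last reason is mistaken, as such a push makes C2 less electrophilic, and both polarities are probably the reverse, with O7 the more nucleophilic end and C6 the more electrophilic carbon. On the forecaster's premise, the electronic effect alone would favour a new bond between C9 and C2. The forecaster pictured C9 as a doubly substituted end that would become a fully substituted ring carbon. It argued that the methyl and cyclopropyl groups on C9 would get in the way of a large bromine on the carbon bonding to C9. It expected that O7 would tolerate a bromine neighbour easily, and that the methyl on C6 would sit comfortably next to C9. The forecaster assumed that neither bromine nor methyl would polarise the triple bond strongly. It judged that the electronic bias would count for less than this contact between groups. The forecaster expected that the path with the bromo-bearing carbon at oxygen would have the lower barrier. It reasoned that the electronic bias would offset part of that margin.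

Unless something else is named, an energy here is an electronic energy at ωB97M-V/def2-TZVP on geometries from B3LYP-D3(BJ)/def2-SVP in the gas phase, and a barrier is counted from the separated molecules. The blind forecast that the bromo-bearing carbon at oxygen path would have the lower barrier does not hold: the barrier in electronic energy above the separated molecules at ωB97M-V/def2-TZVP//B3LYP-D3(BJ)/def2-SVP in the gas phase on the bromo-bearing carbon at carbon path, 21.9 kcal/mol, is lower than that on the bromo-bearing carbon at oxygen path, 26.2 kcal/mol. On the size of the margin, the blind forecast of 2.0 kcal/mol for the gap by which the bromo-bearing carbon at oxygen path would lie below the other, both barriers taken in electronic energy above the separated molecules at ωB97M-V/def2-TZVP//B3LYP-D3(BJ)/def2-SVP in the gas phase, came out 6.3 kcal/mol too large.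

What do the two saddle points look like? By bond order is meant the Wiberg bond order in the IAO basis, by charge the IAO charge, at B3LYP-D3(BJ)/def2-SVP. The reacting atoms form a ring of five at each saddle point, and the optimised structures have 2.34 Å for C9-C6 and 2.12 Å for O7-C2 at the transition state of the bromo-bearing carbon at oxygen path, and 2.33 Å for C9-C2 and 2.16 Å for O7-C6 at the transition state of the bromo-bearing carbon at carbon path. The transition state is early in both paths.

The bromo-bearing carbon at carbon path is favoured over the bromo-bearing carbon at oxygen path, of the paths computed, and the barrier in electronic energy above the separated molecules at ωB97M-V/def2-TZVP//B3LYP-D3(BJ)/def2-SVP in the gas phase of the bromo-bearing carbon at carbon path lies 4.3 kcal/mol below that of the bromo-bearing carbon at oxygen path.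

What distinguishes the two saddle points electronically? The two paths are about the same in the charge on C9 and the charge on O7, all at the transition state. The alkyne carbons come next. The calculation places C6 with a charge of -0.10 e at the transition state of the bromo-bearing carbon at oxygen path, beside C2 with a charge of -0.12 e. The other orientation carries C2 with a charge of -0.27 e at the transition state of the bromo-bearing carbon at carbon path, beside C6 with a charge of 0.06 e.

And where do the two paths end? Turning to the products, the reaction energy in electronic energy between the separate, relaxed molecules of the two sides at ωB97M-V/def2-TZVP//B3LYP-D3(BJ)/def2-SVP in the gas phase on the bromo-bearing carbon at carbon path, -55.9 kcal/mol, is lower than that on the bromo-bearing carbon at oxygen path, -51.7 kcal/mol. Looking back at the two saddle points, the barrier in electronic energy above the separated molecules at B3LYP-D3(BJ)/def2-SVP in the gas phase on the bromo-bearing carbon at carbon path, 12.4 kcal/mol, is lower than that on the bromo-bearing carbon at oxygen path, 16.4 kcal/mol.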